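I read this the way I read any scheme on a whiteboard: two drawings and the question of what has to move. The forecaster could see just that much, the two structures and the list of bonds that change, with no number from the calculation. Partner A is `[H]/N=[CH:5]\C`, which bears H5 and C5, and partner B is `C=[CH:7][N:4](N)N`, which bears N4 and C7. In partner A, C5 carries H5, a methyl group and a double bond to nitrogen. In partner B, C7 carries N4 and a double bond to a methylene end, and N4 carries two further nitrogens. H5 leaves C5 for C7, and N4 leaves C7 for C5, which gives `[H]/N=[C:5](\C)[N:4](N)N` and `C=[CH2:7]`. C5-H5 breaks, N4-C7 breaks, H5-C7 forms and C5-N4 forms. At the transition state the reacting atoms make a ring of four atoms.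

The forecaster pictured one concerted motion with H5 bridging the two carbons and N4 bridging them on the other side. It reasoned that the orbitals would be poorly aligned for this cycle. It argued that the hydrogen would have to pass between two carbons with the nitrogen half-bonded to both. It assumed that no acid or base would help and that the reactants would be only weakly polarized. From these points the forecaster inferred a figure for the barrier. It expected both carbon-nitrogen bonds at the transition state to be partly made and partly broken. It guessed C5-N4 to be a little longer than N4-C7. The forecaster reasoned that the four-center constraint would keep the structure essentially symmetric, so it judged the transition state central.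

Now the height of the climb. Barriers are counted from the separated molecules; unless something else is named they are given in electronic energy, in the gas phase, at ωB97M-V/def2-TZVP//B3LYP-D3(BJ)/def2-SVP. The climb comes out as a barrier of 68.2 kcal/mol in electronic energy above the separated molecules at B3LYP-D3(BJ)/def2-SVP in the gas phase. The same transition state carries a barrier of 74.2 kcal/mol in electronic energy above the separated molecules at ωB97M-V/def2-TZVP//B3LYP-D3(BJ)/def2-SVP in the gas phase. The blind forecast of 55.0 kcal/mol for the barrier in electronic energy above the separated molecules at ωB97M-V/def2-TZVP//B3LYP-D3(BJ)/def2-SVP in the gas phase was 19.2 kcal/mol too low. The step as a whole comes with a reaction energy of -9.9 kcal/mol in electronic energy between the separate, relaxed molecules of the two sides at ωB97M-V/def2-TZVP//B3LYP-D3(BJ)/def2-SVP in the gas phase.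

Now the ring itself. C5-N4 is a new bond. The path ends with C5-N4 at 1.39 Å at the product end of the path, and the optimised structure has C5-N4 at 1.59 Å at the transition state. The forecast of 2.05 Å for C5-N4 was 0.46 Å too long. N4-C7 breaks in the same step. The path starts with N4-C7 at 1.39 Å at the reactant end of the path, and the saddle point has N4-C7 at 1.52 Å at the transition state. The forecast of 1.90 Å for N4-C7 was 0.38 Å too long.

H5 is the atom in transit. The saddle point has C5-H5 at 1.58 Å and H5-C7 at 1.43 Å. The same structure has a single imaginary frequency of 1108i cm-1. Of the stretching of the four forming and breaking bonds in the imaginary mode, H5-C7 makes up 64%, and of the stretching of the four forming and breaking bonds in the imaginary mode, C5-H5 makes up 36%.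

What does the climb pay for? The electronic distortion energy of partner A at B3LYP-D3(BJ)/def2-SVP in the gas phase, 73.6 kcal/mol, is larger than that of partner B, 28.8 kcal/mol. The distorted partners then meet with an electronic interaction energy of -34.1 kcal/mol between the two distorted partners at the transition state at B3LYP-D3(BJ)/def2-SVP in the gas phase. On the orbital side, the gap from the HOMO of partner B to the LUMO of partner A at B3LYP-D3(BJ)/def2-SVP, 5.6 eV, is smaller than the gap from the HOMO of partner A to the LUMO of partner B at B3LYP-D3(BJ)/def2-SVP, 7.7 eV.

How far has each bond come, and where has the charge gone? By bond order is meant the Wiberg bond order in the IAO basis, by charge the IAO charge, at B3LYP-D3(BJ)/def2-SVP. Across the ring, partner B has given up 0.11 e of charge at the transition state, and partner A has taken up 0.11 e of charge at the transition state. The path runs from a charge of 0.13 e on H5 at the reactant end of the path to a charge of -0.03 e on H5 at the transition state. The saddle point shows C5-N4 with a bond order of 0.77 and N4-C7 with a bond order of 0.86. The hydrogen's two bonds show C5-H5 with a bond order of 0.32 and H5-C7 with a bond order of 0.45. C5-N4 has made 67% of its change in bond order, and C5-H5 has made 65% of its change in bond order. H5-C7 has made 47% of its change in bond order, and N4-C7 has made 23% of its change in bond order. On average the four forming and breaking bonds stand at 50% of their change in bond order, with a synchronicity of 0.79 at the transition state. The blind forecast that the transition state would be central holds: the transition state is central.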